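How high is the barrier when this alkyne meets this borane, and what margin do I keep for a further step of its class?

Let us begin with the drawing: `Brc1ccc([C:1]#[CH:2])cc1.C1CO[BH:4]O1>>Brc1ccc([C:1](=[CH2:2])[B:4]2OCCO2)cc1`. As drawn, from left to right, this step is a hydroboration of an alkyne by a free monomeric borane, boron and hydrogen adding to one side over four centres. The alkyne `[CH:2]#[C:1]c1ccc(Br)cc1` has a carbon-carbon triple bond between C1 and C2. C1 carries a benzene ring, and that ring has a bromine atom at the position opposite C1. C2 is the terminal carbon and carries one hydrogen. The borane `[BH:4]1OCCO1` is a five-membered ring of B4, two oxygen atoms and two methylene carbons. B4 is bonded to both oxygen atoms and to H4. The reacting atoms are therefore C1 and C2 on the alkyne, B4 and H4 on the borane. The B4-H4 bond breaks. C1-B4 forms, joining boron to the ring-bearing carbon, and C2-H4 forms at the terminal carbon. C1-C2 drops from a triple to a double bond. In the product `[CH2:2]=[C:1]([B:4]1OCCO1)c1ccc(Br)cc1`, C1 bears the boron ring and the benzene ring, and C2 bears two hydrogens, the former H4 among them.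

In this class two molecules meet at the saddle point; level, geometries and harmonic frequencies: B3LYP-D3(BJ)/def2-SVP; ideal gases, 298.15 K, 1 atm each; barriers count from the separated molecules. To reach a free energy of activation the electronic barrier is corrected for zero-point energy, for thermal enthalpy and, through minus the temperature times its change, for entropy. This step's barrier goes from 30.7 kcal/mol in electronic energy to 42.7 kcal/mol in free energy: by +12.0 kcal/mol. Two molecules become one unit at the saddle point, so free motion turns into vibration: the entropy term alone comes to +12.4 kcal/mol. Four in five of 126 counted steps of the class show a correction from +11.2 kcal/mol to +14.2 kcal/mol, median +12.8 kcal/mol; this step's correction lies inside that range. For a further step of the class: its electronic barrier plus 12.8 kcal/mol, margin 1.6 kcal/mol: enough in at least four of five counted steps. The rule's answer for this step is 43.5 kcal/mol, the calculated barrier 42.7 kcal/mol; they part by 0.8 kcal/mol: inside the margin.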